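In `C[N-:2][N+:3]#[C:6]C(F)(F)F.O=[N+]([O-])[CH:9]=[CH2:8]>>C[N:2]1[N:3]=[C:6](C(F)(F)F)[CH2:8][C@@H:9]1[N+](=O)[O-]`, the groups on and next to the reacting atoms can be read from the drawing. The step drawn here, read from left to right, is a 1,3-dipolar cycloaddition of a nitrile imine to an alkene. In the nitrile imine `C[N-:2][N+:3]#[C:6]C(F)(F)F`, the reacting chain has three atoms: N2, N3 and C6. N2 bears a methyl group and the formal negative charge. N3 bears the formal positive charge and is joined to C6 by a triple bond. C6, at the other end of the chain, bears a trifluoromethyl group. The second molecule, `[CH2:8]=[CH:9][N+](=O)[O-]`, is nitroethene, with two reacting atoms, C8 and C9, joined by a double bond. C9 bears the nitro group and one hydrogen; C8 is a methylene end with two hydrogens and no other substituent. The nitro group therefore stands directly on a reacting atom, and the formal charges within it remain in the product. Two bonds form, and they link the ends of the chain to the ends of the double bond: C6-C8 joins the carbon with the trifluoromethyl group to the methylene end, and N2-C9 joins the methylated nitrogen to the carbon with the nitro group. C6-N3, a triple bond in the reactant, is a double bond in the product, and C8-C9 drops to a single bond. The new ring has five members, N2, N3, C6, C8 and C9, with no formal charge on N2 or N3. C9 now bears four different substituents and is drawn in one configuration. On geometries from B3LYP-D3(BJ)/def2-SVP throughout: electronic energies in the gas phase, with barriers from the complex of the two partners. The two molecules first bind to a complex that lies 3.4 kcal/mol below them at B3LYP/def2-SVP; from the separated molecules the saddle point stands at 1.5 kcal/mol: the barriers here count from the complex, where the climb starts. One caution: in a basis of this size each partner borrows the other's basis functions once the two are close, which lowers the complex and the transition state by a few kcal/mol against the separated molecules (basis-set superposition). -1.8 kcal/mol: by so much this step's barrier moves from B3LYP/def2-SVP, 4.9 kcal/mol, to B3LYP-D3(BJ)/def2-SVP, 3.1 kcal/mol. The class's own record, 285 steps computed alike: a median move of -2.2 kcal/mol, eight of ten from -3.2 kcal/mol to -1.2 kcal/mol: this step lies inside that span. For a next step of this class computed alike: add the class's median to the barrier at B3LYP/def2-SVP and allow for 1.0 kcal/mol: in eight of ten or more of these steps the sum lay that near the barrier at B3LYP-D3(BJ)/def2-SVP. For this step too the sum came within the allowance: 2.7 kcal/mol, 0.4 kcal/mol from its barrier at B3LYP-D3(BJ)/def2-SVP; taken as it is, the barrier at B3LYP/def2-SVP misses that at B3LYP-D3(BJ)/def2-SVP by 1.8 kcal/mol; this step is one of the 285 steps counted.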